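`[H]/[N:6]=[N:9]/[CH:8]=[O:7]`

Student: If I read a barrier for this ring closure somewhere, how much does the number hang on the level at which it was obtained?

Tutor: Start with the bonds. One new bond has to be made, N6-O7, and as drawn nothing has to be broken outright. The reactant `[H]/[N:6]=[N:9]/[CH:8]=[O:7]` is an open chain: N6 carries the hydrogen and is doubly bonded to N9, N9 is singly bonded to C8, and C8 is doubly bonded to O7. The two ends of that chain are N6 and O7. Joining them gives the ring of `[o:7]1[nH:6][n:9][cH:8]1`. The whole change is `[H]/[N:6]=[N:9]/[CH:8]=[O:7]>>[o:7]1[nH:6][n:9][cH:8]1`. At the saddle point the reacting atoms form a ring of four atoms.

The saddle point and the minima on both sides of it were optimised at B3LYP-D3(BJ)/def2-SVP in the gas phase. Every other level here is a single point on those geometries. That leaves three questions. What does the dispersion term do to the barrier of this closure? What does going to the other level do to it? And how high is the barrier in each case?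

Before any energy, the convention: unless something else is named, an energy here is an electronic energy at B3LYP-D3(BJ)/def2-SVP in the gas phase, and a barrier is counted from the minimum at the reactant end of the path.

Take the dispersion term as the opening comparison: at B3LYP-D3(BJ)/def2-SVP, in electronic energy, the D3(BJ) dispersion term moves the barrier, counted from the minimum at the reactant end of the path, by 0.0 kcal/mol, which counts as about the same.

Then comes the change of level: set against B3LYP-D3(BJ)/def2-SVP, M06-2X/def2-TZVP//B3LYP-D3(BJ)/def2-SVP raises the barrier, counted from the minimum at the reactant end of the path, by 5.1 kcal/mol, both in electronic energy in the gas phase.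

Now the barriers themselves for the closure of the chain, in the same order of levels: the barrier in electronic energy above the minimum at the reactant end of the path in the gas phase, always with the saddle point and the minima on both sides as optimised at B3LYP-D3(BJ)/def2-SVP, comes to 56.1 kcal/mol at B3LYP-D3(BJ)/def2-SVP, 56.1 kcal/mol at B3LYP/def2-SVP and 61.1 kcal/mol at M06-2X/def2-TZVP.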